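`C[c:3]1[n:10][cH:2][cH:9][n:1][n:6]1.C[Se][CH:8]=[CH2:5]>>C[Se][C@@H:8]1[C@:3]2(C)[N:10]=[CH:2][C@@H:9]([N:1]=[N:6]2)[CH2:5]1`

`c1ccc(-[c:3]2[n:10][cH:2][cH:9][n:1][n:6]2)cc1.C[Se][CH:8]=[CH2:5]>>C[Se][C@@H:8]1[C@:3]2(c3ccccc3)[N:10]=[CH:2][C@@H:9]([N:1]=[N:6]2)[CH2:5]1`

Each of the two reactions drawn here, read from left to right, is a Diels-Alder reaction of an azine with an alkene or allene.

One thing separates the two drawings: the methyl member has a methyl group on C3 of the azine, and the phenyl member has a phenyl group there, joined through one of its ring carbons. Everything else is the same in both. The azine is a triazine, a six-membered ring of three nitrogens and three carbons. Going round it from the carbon that bears the group, the atoms are C3, N10, C2, C9, N1 and N6. The partner is a vinyl selenide: C8 carries the selenium, which has its own methyl group, and C5 is the bare methylene end.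

Two bonds form, C3-C8 and C9-C5, so the azine reacts across opposite corners of its ring. No bond is drawn as breaking. C8-C5 drops to a single bond. In the ring, C3-N6, N1-C9, C3-N10 and C2-C9 drop to single bonds, while N6-N1 and N10-C2 rise to double bonds.

The changed group therefore sits directly on a reacting atom. C3 gains the new bond to C8 and keeps its group, ending with four single bonds. Each product is a bridged bicycle with C3 and C9 as bridgeheads. Three two-atom bridges link them: N10-C2 and N6-N1, both double bonds, and C8-C5, with the selenium group on C8. All three nitrogens stay in the product.

No structure is optimised anew for either level: the geometries are those of B3LYP-D3(BJ)/def2-SVP; a barrier means, for both members, the height above the separated molecules; which barrier is the lower is said only for gaps over 1.0 kcal/mol; the numbers compared are electronic energies in the gas phase.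

At B3LYP/def2-SVP the barrier is 28.9 kcal/mol for the methyl member and 28.5 kcal/mol for the phenyl member: the two lie 0.4 kcal/mol apart, too close to call.

The methyl member comes to a barrier of 17.5 kcal/mol at B3LYP-D3(BJ)/def2-SVP, the phenyl member to one of 14.7 kcal/mol; between the two lies a gap of 2.8 kcal/mol, the phenyl member being the lower.

Between B3LYP/def2-SVP and B3LYP-D3(BJ)/def2-SVP the two barriers move by -11.4 kcal/mol (the methyl member) and -13.8 kcal/mol (the phenyl member): the gap (the phenyl member's barrier less the methyl member's) goes from -0.4 kcal/mol to -2.8 kcal/mol and so moves by 2.4 kcal/mol.

Over 319 counted pairs, made of 277 reactions of this class, a single barrier moves by a median of 10.9 kcal/mol, the gap of a pair by a median of 0.9 kcal/mol, signs left aside; eight of ten gaps stay within 2.1 kcal/mol; where the gap is called at B3LYP/def2-SVP, in 210 pairs, the order holds at B3LYP-D3(BJ)/def2-SVP in 143, turns in 3 and is too close to call in 64; this pair is among those counted.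

If a further pair of this class is in question, the estimate of the gap at B3LYP-D3(BJ)/def2-SVP is the gap at B3LYP/def2-SVP, to within 2.1 kcal/mol in eight cases of ten; against a gap's 0.9 kcal/mol, a barrier's own median move is 10.9 kcal/mol: twice as much or more; what is counted is what the change of level does to a pair's gap, not the error of either level.

For this pair the gap's move is 2.4 kcal/mol: beyond the 2.1 kcal/mol that covers eight cases of ten; the order of the two is too close to call at B3LYP/def2-SVP and called at B3LYP-D3(BJ)/def2-SVP, with the phenyl member the lower.

How often such an estimate holds was counted on some computed cases of the class; for further cases it may hold less often.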